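I read the drawing for what sits on and next to the reacting atoms: `C[C:9]1=[CH:1]C[CH:6]=[CH:8]1.COC(=O)[CH:2]=[CH2:3]>>COC(=O)[C@@H:2]1[C@H:6]2C[C@H:1]([C:9](C)=[CH:8]2)[CH2:3]1`.

As drawn, from left to right, this step is a Diels-Alder reaction.

The diene is `C[C:9]1=[CH:1]C[CH:6]=[CH:8]1`, a methylcyclopentadiene, and the dienophile is methyl acrylate, `[CH2:3]=[CH:2]C(=O)OC`. In the five-membered ring of the diene, C1 and C6 are the two diene ends, and a ring methylene links them. C9 carries the methyl group and stands right next to C1; C8, next to C6, carries a hydrogen. In the acrylate, C2 carries the methyl ester group, and C3 is an unsubstituted methylene end with two hydrogens. The product, `COC(=O)[C@H:2]1[CH2:3][C@@H:1]2C[C@H:6]1[CH:8]=[C:9]2C`, is one bicyclic molecule with a norbornene skeleton. Two bonds form: C1-C3 and C6-C2. They close a new six-membered ring of C1, C9, C8, C6, C2 and C3, and the ring methylene of the diene becomes a one-carbon bridge between C1 and C6. The diene's double bonds are gone: C1-C9 drops to a single bond, and C8-C6 drops to a single bond. C3-C2 of the acrylate also drops to a single bond. C9-C8, single in the diene, rises to a double bond, which places the methyl group on an alkene carbon of the product.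

By reaction energy is meant the difference between the separate, relaxed molecules of the two sides; the energies are electronic, in the gas phase; the geometries come from B3LYP-D3(BJ)/def2-SVP and stay the same at both levels. For this step the calculation gives a reaction energy of -20.7 kcal/mol at B3LYP/def2-SVP and of -29.5 kcal/mol at B3LYP-D3(BJ)/def2-SVP; the shift is -8.8 kcal/mol. Over 4,069 counted steps of this class, the shift has a median of -9.3 kcal/mol, eight of ten from -11.3 kcal/mol to -7.7 kcal/mol; this step is among those counted and lies inside that span. With a further step of this class in hand, the estimate of the reaction energy at B3LYP-D3(BJ)/def2-SVP is the value at B3LYP/def2-SVP less 9.3 kcal/mol, usually to within 2.0 kcal/mol, that span's farthest reach from its median; what the margin covers is the shift's spread among the counted steps, not the error of either level. Applied to this step, the rule turns -20.7 kcal/mol into -30.0 kcal/mol (less 9.3 kcal/mol); at B3LYP-D3(BJ)/def2-SVP the calculation gives -29.5 kcal/mol, a gap of 0.5 kcal/mol, inside the margin.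

How often such an estimate holds was counted on some computed cases of the class; for further cases it may hold less often.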